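The bonds to be made in `C1COC([C:2]#[N+:3][S-:6])O1.C/[N:1]=[CH:4]/CC(F)(F)F>>C[N:1]1[C:2](C2OCCO2)=[N:3][S:6][C@H:4]1CC(F)(F)F` are C2-N1 and S6-C4. The step drawn here, read from left to right, is a 1,3-dipolar cycloaddition of a nitrile sulfide to an imine. Partner A is `[S-:6][N+:3]#[C:2]C1OCCO1`, which bears C2, N3 and S6, and partner B is `C/[N:1]=[CH:4]/CC(F)(F)F`, which bears N1 and C4.

Reading the drawing, C2 carries a five-membered ring with two oxygen atoms and is joined by a triple bond to N3, which holds S6. N3 has a formal positive charge and S6 a formal negative one. On the other molecule, N1 bears a methyl group and is joined by a double bond to C4, which bears a trifluoroethyl group. Nothing has to be cut outright: in the product N1-C4 drops to a single bond, and the triple bond C2-N3 is drawn as a double bond. The new ring of the product has five members.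

Several questions stand open at the saddle point. How far apart are the atoms of each new bond there? How much bonding has developed between them? Where between reactant and product does this structure lie?

Geometry comes first. The optimised transition state has lengths of 2.08 Å for C2-N1 and 2.98 Å for S6-C4 at the transition state. The path ends with C2-N1 measuring 1.40 Å at the product end of the path and S6-C4 measuring 1.86 Å.

Bond orders take the question further. The charges are IAO charges and the bond orders are of Wiberg's kind, in the IAO basis, at B3LYP-D3(BJ)/def2-SVP. In those terms, the bond order of C2-N1 at the transition state, 0.28, is larger than that of S6-C4, 0.16. Expressed as progress, C2-N1 stands at 24% of its change in bond order at the transition state, and S6-C4 stands at 14% of its change in bond order. The two multiple bonds of the partners show a C2-N3 bond order of 2.22 and an N1-C4 bond order of 1.76. Placing the structure on the path, on average the two forming bonds stand at 19% of their change in bond order, and this is an early transition state.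

Which partner gives electrons as the two approach each other? In the calculation, partner B has given up 0.07 e of charge at the transition state, and partner A has taken up 0.07 e of charge at the transition state. At the atoms of the nearer contact, N1 shows a charge of -0.27 e on N1 at the reactant end of the path and a charge of -0.23 e on N1 at the transition state. Its partner atom C2 shows a charge of 0.08 e on C2 at the reactant end of the path and a charge of 0.13 e on C2 at the transition state.

Energies can now enter the discussion. Energies are given in electronic energy at ωB97M-V/def2-TZVP//B3LYP-D3(BJ)/def2-SVP in the gas phase and a barrier is counted from the complex of the two partners, unless something else is named. What does it cost to bend each partner into shape? The electronic distortion energy of partner A at B3LYP-D3(BJ)/def2-SVP in the gas phase, 12.4 kcal/mol, is larger than that of partner B, 3.6 kcal/mol. Set against these costs stands an electronic interaction energy of -24.0 kcal/mol between the two distorted partners at the transition state at B3LYP-D3(BJ)/def2-SVP in the gas phase.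

How high is the step itself? The computed path has a barrier of 8.0 kcal/mol above the complex of the two partners, in electronic energy at ωB97M-V/def2-TZVP//B3LYP-D3(BJ)/def2-SVP in the gas phase. Where does the step end? The optimised minima give a reaction energy that comes to -39.3 kcal/mol between the minima at the two ends of the path, in electronic energy at ωB97M-V/def2-TZVP//B3LYP-D3(BJ)/def2-SVP in the gas phase.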